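Which groups sit on the reacting atoms, and which stand next to them? The structures as drawn settle that: `COC[S:6]C.Fc1c(F)c(F)c([C:3](=[O:8])[O:4][OH:9])c(F)c1F>>COC[S@@:6](C)=[O:9].Fc1c(F)c(F)c([C:3]([OH:8])=[O:4])c(F)c1F`.

The sulfide `COC[S:6]C` has its sulfur, S6, between two carbon groups: a methyl group on one side and a methoxymethyl group on the other. In the methoxymethyl group a methylene carbon stands next to S6 and carries an ether oxygen, which in turn carries a methyl group. S6 bears no oxygen as drawn.

The peracid `[O:8]=[C:3]([O:4][OH:9])c1c(F)c(F)c(F)c(F)c1F` holds its reacting atoms in a chain. C3 is the carbonyl carbon, double-bonded to O8 and single-bonded to O4; O4 is joined to O9, and O9 bears H9. The other part of this molecule is a six-membered carbon ring with five fluorine atoms, one on every ring carbon but one. The remaining ring carbon is bonded to C3, and its two ring neighbours each bear a fluorine atom.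

As drawn, from left to right, this step is an oxidation of a sulfide or thiophene at sulfur by a peracid.

Which bonds form? The products are the sulfoxide `COC[S@@:6](C)=[O:9]` and the carboxylic acid `[O:4]=[C:3]([OH:8])c1c(F)c(F)c(F)c(F)c1F`. S6-O9 forms, and S6 is drawn with O9 doubly bonded to it, beside its methyl and methoxymethyl groups. H9-O8 forms as well, on the oxygen that was the carbonyl oxygen of the peracid.

Which bonds break? O9-O4 breaks, and O9-H9 breaks. O9 passes from the peracid to sulfur, and H9 stays with the acid, moved from O9 to O8.

What becomes of the carbon between the two remaining oxygens? The peracid has the double bond of C3 to O8; the acid has it to O4. O4-C3 rises to a double bond, and C3-O8 drops to a single bond. C3 keeps both oxygens and its ring carbon.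

What stays untouched? S6 keeps both its carbon groups, and the fluorinated ring keeps all its bonds. Two bonds form, two break and two change their order, all of them in the same step and all among S6, O9, O4, C3, O8 and H9.

At B3LYP-D3(BJ)/def2-SVP in the gas phase: electronic energies, counted from the complex of the two partners; a bond's progress is the share made of its change in Wiberg bond order between the path's two ends. The barrier comes to 12.9 kcal/mol, the reaction energy to -40.8 kcal/mol. At the saddle point S6-O9 measures 2.26 Å (bond order 0.37), H9-O8 measures 1.77 Å (bond order 0.10), O9-H9 measures 1.00 Å (bond order 0.75) and O9-O4 measures 1.76 Å (bond order 0.57).

At the saddle point the four forming and breaking bonds have come 21% of their way on the mean; its class, 74 steps computed alike, has a median of 26%, with eight of ten from 22% to 32%: this step lies at the lower edge of that span, within a point of its end. Cut in two at their median reaction energy, -41.7 kcal/mol, these steps part so: the more downhill half has its saddle points at a median of 24%, the other half at 28%: in this class the bonds have come less far at the saddle points of the more downhill steps; this step is of the less downhill half. Its class beside two others computed alike, in the order of their median reaction energies; each gives that median and the median of how far the bonds have come at the saddle points: this step's class, 74 steps: -41.7 kcal/mol, 26%; a 6 pi electrocyclic ring closure, 174 steps: -22.7 kcal/mol, 40%; a sulfoxide syn elimination, 34 steps: +1.1 kcal/mol, 50%. Within 6 points of the median of this step's class: there lie eight of ten or more of its steps, and so much a next step of the class has to allow for; less far the more downhill that next step is. Oxidised sulfur needs a larger basis than def2-SVP. On the same geometries the more reliable ωB97M-V/def2-TZVP gives this step a reaction energy of -51.6 kcal/mol. At ωB97M-V/def2-TZVP the median reaction energy for this step's class would be about -52 kcal/mol in place of -41.7 kcal/mol. At ωB97M-V/def2-TZVP the median reaction energy for the sulfoxide syn elimination would be about +10 kcal/mol in place of +1.1 kcal/mol.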